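`O[CH2:4]O.O=[C:6](O)[NH2:1]`

Methanediol carries two hydroxyl groups and two hydrogens on its one carbon, C4, and H4 is one of those hydrogens; carbamic acid carries a carbonyl oxygen, a hydroxyl group and an amino group on its one carbon, C6, and N1 is the amino nitrogen: `O[CH2:4]O.O=[C:6](O)[NH2:1]>>O=[C:6](O)[CH:4](O)O.[NH3:1]`. In this step a carbon-carbon bond forms, a hydrogen-nitrogen bond forms, a carbon-hydrogen bond breaks and a carbon-nitrogen bond breaks; the steps of its class, steps that start from two molecules, taken from a public data set and computed anew, all share this pattern of bonds between the same elements. The class takes in which changing bonds share an atom and leaves out all else in a structure; in size the members go up to 10 non-hydrogen atoms. Four bonds change among four named atoms. On the methanediol side the C4-H4 bond breaks, H4 is taken up by N1, and the H4-N1 bond forms. On the carbamic acid side the C6-N1 bond breaks, and C6 is joined to C4 through the new C4-C6 bond. At the saddle point the reacting atoms C4, C6, N1 and H4 form a ring of four atoms, and each of the four changing bonds is one side of that ring. The new carbon-carbon bond in the larger product links a carboxylic acid group, made up of C6 with its carbonyl oxygen and hydroxyl group, to C4, which now bears two hydroxyl groups and one hydrogen. N1 now bears three hydrogens, the former H4 among them, as ammonia. Geometries from B3LYP-D3(BJ)/def2-SVP; on them electronic energies in the gas phase, barriers from the separated molecules. Between B3LYP-D3(BJ)/def2-SVP and ωB97M-V/def2-TZVP this step's barrier moves by +7.0 kcal/mol: from 77.7 kcal/mol to 84.7 kcal/mol. The 130 steps of its class computed alike show +4.6 kcal/mol in the median for that change, eight of ten between +3.1 kcal/mol and +6.4 kcal/mol: this step lies over the upper end of that span. What to allow for on a next step of this class computed alike: 1.8 kcal/mol around the barrier at B3LYP-D3(BJ)/def2-SVP with the class's median added, as in eight of ten or more of these steps. If nothing is added, this step's barrier at B3LYP-D3(BJ)/def2-SVP is 7.0 kcal/mol off the one at ωB97M-V/def2-TZVP; with the median added the sum reads 82.3 kcal/mol and misses by 2.4 kcal/mol: outside the allowance. This step belongs to the 130 steps counted.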